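In `C[Si](C)(C)C[C:3]#[CH:4].C1CO[BH:1]O1>>C[Si](C)(C)C[C:3](=[CH2:4])[B:1]1OCCO1`, the bonds to be made are C3-B1 and C4-H1, and the bond to be broken is B1-H1. C3-C4 is drawn as a triple bond on the left and as a double bond on the right. The step drawn here, read from left to right, is a hydroboration of an alkyne by a free monomeric borane, boron and hydrogen adding to one side over four centres. B1 belongs to a five-membered ring with two oxygen atoms and two carbon atoms, and it carries H1 as its third substituent. C3 bears the trimethylsilylmethyl group, and C4 is the terminal carbon of the alkyne. In the drawn product, B1 stands on C3 and the former H1 stands on C4.

How high is the barrier to this change, and from what point is it counted? How much of the number depends on the method used for the energy? A convention comes first: here the level is ωB97M-V/def2-TZVP//B3LYP-D3(BJ)/def2-SVP in the gas phase, energies are told in electronic energy and a barrier is measured from the separated molecules, save where something else is named. On that footing, the calculation finds a barrier of 32.0 kcal/mol at ωB97M-V/def2-TZVP//B3LYP-D3(BJ)/def2-SVP in the gas phase, in electronic energy, above the separated molecules.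

The two partners can also meet in a complex, and this minimum at the reactant end of the path offers a zero of its own. That second starting point brings a barrier of 36.8 kcal/mol at ωB97M-V/def2-TZVP//B3LYP-D3(BJ)/def2-SVP in the gas phase, in electronic energy, above the complex of the two partners. The distance between the two zeros can also be read at the level used for the structures. Counted from the complex of the two partners the barrier in electronic energy at B3LYP-D3(BJ)/def2-SVP in the gas phase is 6.9 kcal/mol higher than counted from the separated molecules. The depth of the complex is no sharp number here: in a double-zeta basis close partners borrow each other's basis functions, and that lowers both the complex and the transition state by a few kcal/mol against the separated molecules.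

Now hold the structures fixed and change only the method applied to them. One set of structures, the saddle point and the minima on both sides as optimised at B3LYP-D3(BJ)/def2-SVP, gives a barrier in electronic energy above the separated molecules in the gas phase of 28.4 kcal/mol at B3LYP-D3(BJ)/def2-SVP, 30.3 kcal/mol at B3LYP-D3(BJ)/6-31G(d), 32.9 kcal/mol at M06-2X/def2-TZVP, 31.6 kcal/mol at ωB97X-D/6-311+G(d,p) and 32.0 kcal/mol at ωB97M-V/def2-TZVP. Each of the other levels can then be set against the level of the geometry. First, going from B3LYP-D3(BJ)/def2-SVP to B3LYP-D3(BJ)/6-31G(d)//B3LYP-D3(BJ)/def2-SVP, in electronic energy in the gas phase, raises the barrier, counted from the separated molecules, by 1.9 kcal/mol. Next, going from B3LYP-D3(BJ)/def2-SVP to ωB97X-D/6-311+G(d,p)//B3LYP-D3(BJ)/def2-SVP, in electronic energy in the gas phase, raises the barrier, counted from the separated molecules, by 3.2 kcal/mol. Then, going from B3LYP-D3(BJ)/def2-SVP to M06-2X/def2-TZVP//B3LYP-D3(BJ)/def2-SVP, in electronic energy in the gas phase, raises the barrier, counted from the separated molecules, by 4.5 kcal/mol.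

What does a surrounding continuum do to the count? Two media remain, each with two models. At B3LYP-D3(BJ)/def2-SVP, in electronic energy, a conductor-like polarizable continuum model of toluene in place of the gas phase moves the barrier, counted from the separated molecules, by 0.2 kcal/mol: the two values count as about the same, and at B3LYP-D3(BJ)/def2-SVP, in electronic energy, the SMD (solvation model based on density) continuum model of toluene in place of the gas phase moves the barrier, counted from the separated molecules, by 0.4 kcal/mol: the two values count as about the same. At B3LYP-D3(BJ)/def2-SVP, in electronic energy, a conductor-like polarizable continuum model of acetonitrile in place of the gas phase moves the barrier, counted from the separated molecules, by 0.4 kcal/mol: the two values count as about the same, and at B3LYP-D3(BJ)/def2-SVP, in electronic energy, the SMD (solvation model based on density) continuum model of acetonitrile in place of the gas phase moves the barrier, counted from the separated molecules, by 0.9 kcal/mol: the two values count as about the same.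

Where does the path lead? Its far end is `[CH2:4]=[C:3](C[Si](C)(C)C)[B:1]1OCCO1`, in which the five-membered ring is intact and C4 is a methylene end. The step has a -42.4 kcal/mol reaction energy at ωB97M-V/def2-TZVP//B3LYP-D3(BJ)/def2-SVP in the gas phase, in electronic energy, between the minima at the two ends of the path. The path also shows a -44.3 kcal/mol reaction energy at B3LYP-D3(BJ)/def2-SVP in the gas phase, in electronic energy, between the minima at the two ends of the path.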